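What barrier and what transition state belong to the reaction `O[N:5]=[CH2:6].CN(N)[CH:7](C)[NH2:9]>>O[NH:5][CH3:6].[H]/[N:9]=[C:7](\C)N(C)N`? The forecaster could see the structures, the bonds that change, the level and the medium, and it could see no number of the calculation. Partner A is `C[CH:7]([NH2:9])N(C)N`, which bears H7, H9, C7 and N9, and partner B is `[CH2:6]=[N:5]O`, which bears N5 and C6.

As drawn, C7 carries H7, a methyl group, N9 and a nitrogen that holds a methyl group and an amino group. N5 carries a hydroxyl group and is doubly bonded to C6. Reading the two sides of the arrow, H7 passes from C7 to N5 and H9 passes from N9 to C6. C6-H9 and N5-H7 form, N9-H9 and C7-H7 break, C7-N9 rises to a double bond and C6-N5 drops to a single bond. The reacting atoms form a ring of six atoms at the transition state.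

The forecaster reasoned that H7 would depart with hydride character, pushed by the lone pairs of the two nitrogens on C7. It reasoned that H9 would depart as a proton from N9. The forecaster thought that N9 should become more acidic as C7 gives up H7. The forecaster judged that partner B would take the two hydrogens in the less favourable sense, since its carbon should be the electrophilic end. The forecaster concluded that this mismatch should cost energy, together with the loss of conjugation and the need to pyramidalize both ends of partner B. It expected the barrier to carry that cost. The forecaster pictured both hydrogens roughly midway at the transition state and expected that transition state to be central. It guessed a length for the forming N5-H7 bond and one for the breaking N9-H9 bond at that point.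

The calculation locates the saddle point of this step. The path has a single stage, and the saddle point carries a single imaginary frequency of 1466i cm-1. Within the motion along that mode, of the stretching of the four forming and breaking bonds in the imaginary mode, C7-H7 makes up 34%.

Now the lengths around the two hydrogens. The optimised structure has N5-H7 at 1.20 Å at the transition state, set beside N5-H7 at 1.02 Å at the product end of the path. The blind forecast of 1.32 Å for N5-H7 at the transition state is 0.12 Å longer than the calculated value. On the other hydrogen the structure shows N9-H9 at 1.18 Å, set beside N9-H9 at 1.02 Å at the reactant end of the path. The blind forecast of 1.28 Å for N9-H9 at the transition state is 0.10 Å longer than the calculated value and counts as a hit. The bonds to carbon complete the ring, with C6-H9 at 1.52 Å and C7-H7 at 1.46 Å.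

By bond order is meant the Wiberg bond order in the IAO basis, by charge the IAO charge, at B3LYP-D3(BJ)/def2-SVP. With that, the next question is how far each bond has come. Between the heavy atoms, the saddle point has a bond order of 1.28 for C7-N9 at the transition state and a bond order of 1.29 for C6-N5. Around H7, N5-H7 has made 66% of its change in bond order, and C7-H7 has made 65% of its change in bond order. Around H9, C6-H9 has made 35% of its change in bond order, and N9-H9 has made 35% of its change in bond order. The four forming and breaking bonds have made 50% of their change in bond order on average. As to the look of the transition state, the blind forecast that the transition state would be central holds: this is a central transition state.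

The remaining question is the energy. Among the frontier orbitals of the two partners, the gap from the HOMO of partner B to the LUMO of partner A at B3LYP-D3(BJ)/def2-SVP, 8.6 eV, is larger than the gap from the HOMO of partner A to the LUMO of partner B at B3LYP-D3(BJ)/def2-SVP, 5.5 eV. For the energies of the step, the level is ωB97M-V/def2-TZVP//B3LYP-D3(BJ)/def2-SVP in the gas phase and the energies are given in electronic energy, unless something else is named; a barrier is counted from the complex of the two partners. Turning to the shapes at the saddle point, the electronic distortion energy of partner B at B3LYP-D3(BJ)/def2-SVP in the gas phase, 13.0 kcal/mol, is smaller than that of partner A, 49.1 kcal/mol. Against these distortions stands an electronic interaction energy of -22.0 kcal/mol between the two distorted partners at the transition state at B3LYP-D3(BJ)/def2-SVP in the gas phase. The step as a whole comes to a reaction energy of -7.8 kcal/mol in electronic energy between the minima at the two ends of the path at ωB97M-V/def2-TZVP//B3LYP-D3(BJ)/def2-SVP in the gas phase. For the height of the saddle point, keeping the structures of the saddle point and of the minima on both sides as B3LYP-D3(BJ)/def2-SVP gave them, the barrier in electronic energy above the complex of the two partners in the gas phase is 44.3 kcal/mol at B3LYP-D3(BJ)/def2-SVP, 54.0 kcal/mol at M06-2X/def2-TZVP and 55.3 kcal/mol at ωB97M-V/def2-TZVP. The blind forecast of 30.0 kcal/mol for the barrier in electronic energy above the complex of the two partners at ωB97M-V/def2-TZVP//B3LYP-D3(BJ)/def2-SVP in the gas phase lies 25.3 kcal/mol under the calculated value.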